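`[BH3-:5][NH3+:4].C/[N:1]=[CH:7]/CC(F)(F)F>>[BH2:5][NH2:4].C[NH:1][CH2:7]CC(F)(F)F`

`[BH3-:5][NH3+:4].C/[N:1]=[CH:7]/CC(F)F>>[BH2:5][NH2:4].C[NH:1][CH2:7]CC(F)F`

Read from left to right, both reactions drawn here are of one class: each is a transfer of two hydrogens from an amine borane to an imine.

Both reactions start from the same amine borane, in which B5 is bonded to N4, with three hydrogens on each of these atoms, a formal negative charge on B5 and a formal positive charge on N4. H4 is one of the hydrogens on N4, and H5 is one of those on B5. Its partner in each reaction is an imine: N1 carries a methyl group and is double-bonded to C7, and C7 carries one hydrogen and a methylene carbon. The H4-N4 and B5-H5 bonds break, and the H4-N1 and H5-C7 bonds form. The C7-N1 bond drops to a single bond. The one changed group is bonded to the methylene carbon: it is a trifluoromethyl group in the trifluoromethyl member and a difluoromethyl group in the difluoromethyl member. This group sits not on a reacting atom but on a neighbour of one, with the methylene carbon between it and C7. The products of both reactions are aminoborane, with two hydrogens each on B5 and N4, and a secondary amine in which N1 bears the methyl group, the former H4 and C7.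

Electronic energy and the gas phase hold for every barrier here; both members' barriers are counted from the separated molecules; no structure is optimised anew for either level: the geometries are those of B3LYP-D3(BJ)/def2-SVP; which barrier is the lower is said only for gaps over 1.0 kcal/mol.

At M06-2X/def2-TZVP, the trifluoromethyl member has a barrier of 11.3 kcal/mol and the difluoromethyl member one of 10.1 kcal/mol: the difluoromethyl member has the lower one, by 1.2 kcal/mol.

The barriers at ωB97M-V/def2-TZVP are 13.1 kcal/mol for the trifluoromethyl member and 12.2 kcal/mol for the difluoromethyl member: the two lie 0.9 kcal/mol apart, too close to call.

Going from M06-2X/def2-TZVP to ωB97M-V/def2-TZVP, the barrier of the trifluoromethyl member moves by +1.8 kcal/mol, that of the difluoromethyl member by +2.1 kcal/mol; taken as the difluoromethyl member's barrier less the trifluoromethyl member's, the gap is -1.2 kcal/mol at M06-2X/def2-TZVP and -0.9 kcal/mol at ωB97M-V/def2-TZVP, a move of 0.3 kcal/mol.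

Across 148 counted pairs of 122 reactions in this class, a gap moves by 0.3 kcal/mol in the median where a barrier moves by 1.8 kcal/mol (sizes alone), and by 0.6 kcal/mol or less in eight pairs of ten; among the 90 pairs with a called gap at M06-2X/def2-TZVP the order is the same at ωB97M-V/def2-TZVP for 80, the other way round for none and too close to call for 10; this pair is among those counted.

Turning to a further pair of the class, take the gap at M06-2X/def2-TZVP as the estimate of the gap at ωB97M-V/def2-TZVP, usually to within 0.6 kcal/mol; the barriers themselves move at least twice as far: 1.8 kcal/mol in the median against 0.3 kcal/mol; what is counted is how the change of level carries through a pair, not the error of either level.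

This pair's own move of the gap, 0.3 kcal/mol, lies within the 0.6 kcal/mol of eight in ten; the difluoromethyl member has the lower barrier at M06-2X/def2-TZVP; at ωB97M-V/def2-TZVP the two are too close to call.

How often such an estimate holds was counted on some computed cases of the class; for further cases it may hold less often.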